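The forecaster could see the structures, the bonds that change, the level, the medium and what was asked. What it could not see was any number of the calculation.

What stands on the page? The step is drawn as `N#Cc1cccc([C@:9]2(C(F)(F)F)[CH2:1][C:3](=O)[O:4]2)c1>>N#Cc1cccc([C:9](C(F)(F)F)=[CH2:1])c1.O=[C:3]=[O:4]`.

The step drawn here, read from left to right, is a loss of carbon dioxide from a beta-lactone ([2+2] cycloreversion to an alkene).

The ring of the reactant has four atoms: C9, C1, C3 and O4. C9 carries the trifluoromethyl group and an aryl ring with a cyano group in the meta position. C1 is the methylene carbon of the ring and C3 is its carbonyl carbon. C1-C3 and C9-O4 break. C1-C9 rises to a double bond, and O4-C3 rises to a double bond in carbon dioxide.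

How high should the barrier be? The forecaster reasoned that stretching C9-O4 would build partial positive charge on C9 and partial negative charge on the departing carboxylate fragment. It thought that the cost should depend on the groups on C9. The forecaster argued that an aryl ring would normally help to carry positive charge there. It reasoned that the meta cyano group and the trifluoromethyl group would pull electron density away from C9 and work against that help. The forecaster expected the opening of the four-membered ring and the formation of carbon dioxide still to drive the step. It concluded that the barrier should lie somewhat above that of a lactone with a simple aryl group.

What should the transition state look like? The forecaster pictured C9-O4 as the more extended bond. It expected C1-C3 to be the shorter bond, with its cleavage clearly in progress. It reasoned that both bonds would be partly cleaved at that point. It expected the carbonyl to be bending toward linearity and the C1-C9 double bond to be only partly formed. The forecaster concluded that the transition state would be central, roughly midway along the path.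

How high is the climb in the calculation? The level is ωB97M-V/def2-TZVP//B3LYP-D3(BJ)/def2-SVP in the gas phase and the energies are given in free energy (harmonic, 1 atm), unless something else is named; a barrier is counted from the reactant at its lowest located minimum. The whole step comes to a -22.8 kcal/mol reaction energy in free energy (harmonic, 1 atm) between the separate, relaxed molecules of the two sides at ωB97M-V/def2-TZVP//B3LYP-D3(BJ)/def2-SVP in the gas phase. For the climb itself, on the geometries optimised at B3LYP-D3(BJ)/def2-SVP, the saddle point's and those of the minima on both sides, the barrier in free energy (harmonic, 1 atm) above the reactant at its lowest located minimum in the gas phase comes to 37.1 kcal/mol at B3LYP-D3(BJ)/def2-SVP, 36.7 kcal/mol at B3LYP/6-31G(d), 35.7 kcal/mol at B3LYP-D3(BJ)/6-31G(d), 45.2 kcal/mol at M06-2X/6-311+G(d,p) and 44.8 kcal/mol at ωB97M-V/def2-TZVP. The blind forecast of 37.0 kcal/mol for the barrier in free energy (harmonic, 1 atm) above the reactant at its lowest located minimum at ωB97M-V/def2-TZVP//B3LYP-D3(BJ)/def2-SVP in the gas phase lies 7.8 kcal/mol under the calculated value.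

What does a continuum around the molecule do to this climb? Going from the gas phase to the SMD (solvation model based on density) continuum model of acetonitrile at B3LYP-D3(BJ)/def2-SVP, in electronic energy, lowers the barrier, counted from the reactant at its lowest located minimum, by 3.3 kcal/mol. In the other continuum, going from the gas phase to the SMD (solvation model based on density) continuum model of toluene at B3LYP-D3(BJ)/def2-SVP, in electronic energy, lowers the barrier, counted from the reactant at its lowest located minimum, by 1.5 kcal/mol.

How long are the two breaking bonds at the saddle point? The carbon-carbon bond of the ring runs from C1-C3 at 1.53 Å at the reactant end of the path to C1-C3 at 1.75 Å at the transition state. The forecast of 1.90 Å for C1-C3 is 0.15 Å longer than the calculated value and counts as a hit. The carbon-oxygen bond of the ring runs from C9-O4 at 1.45 Å at the reactant end of the path to C9-O4 at 2.20 Å at the transition state. The forecast of 2.05 Å for C9-O4 is 0.15 Å shorter than the calculated value and counts as a hit.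

Which bond carries the motion across the saddle point? The optimised structure there has a single imaginary frequency of 820i cm-1. Of the stretching of the two breaking bonds in the imaginary mode, C1-C3 makes up 76%.

What do the bond orders say? Charges are IAO charges and bond orders are Wiberg bond orders in the IAO basis, at B3LYP-D3(BJ)/def2-SVP. The two breaking bonds show C1-C3 with a bond order of 0.60 at the transition state and C9-O4 with a bond order of 0.17. The other two ring bonds show C1-C9 with a bond order of 1.22 and O4-C3 with a bond order of 1.48.

Where on the path does the saddle point stand? The path has a single stage. Along the path C9-O4 changes before C1-C3. In numbers, C1-C3 has made 37% of its change in bond order at the transition state, and C9-O4 has made 81% of its change in bond order. On average the two breaking bonds stand at 59% of their change in bond order, with a synchronicity of 0.62 at the transition state. The blind forecast that the transition state would be central holds: this is a central transition state.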